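`CCC[C@H:6]1[CH2:5][C:2](=O)[O:1]1>>CCC[CH:6]=[CH2:5].O=[C:2]=[O:1]`

`N#Cc1ccc([C@@H:6]2[CH2:5][C:2](=O)[O:1]2)cc1>>N#Cc1ccc([CH:6]=[CH2:5])cc1.O=[C:2]=[O:1]`

The two reactions shown share their class: either one, taken from left to right as drawn, is a loss of carbon dioxide from a beta-lactone ([2+2] cycloreversion to an alkene).

The propyl member and the 4-cyanophenyl member start from the same four-membered lactone ring, with one ring oxygen and three ring carbons. The ring runs O1, C2, C5, C6, with C6 bonded again to O1: C2 is the carbonyl carbon, C5 a methylene carbon, and C6 the carbon that carries one hydrogen and the group that varies. The left-hand side of each reaction is this one molecule; the right-hand side is two molecules, an alkene and carbon dioxide. The bond changes are identical in both members. C5-C2 breaks and C6-O1 breaks. C5-C6 rises to a double bond, which is the alkene's, and O1-C2 rises to a double bond, the second carbon-oxygen double bond of carbon dioxide. The one group that is changed is the substituent on C6: a propyl chain in the propyl member, and in the 4-cyanophenyl member a benzene ring with a cyano group para to C6. On the left-hand side this group sits on C6 as a ring substituent, directly on an atom whose bonds change. On the right-hand side it sits on the same atom, now an alkene carbon, and C5 is the methylene end of the alkene.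

The four numbers rest on the structures optimised at B3LYP-D3(BJ)/def2-SVP, on which the harmonic frequencies are computed at the same level; a difference of 1.0 kcal/mol or less is too close to call; above that, the lower reaction energy is the more negative or less positive one; either member's reaction energy is a difference between the separate, relaxed molecules of the two sides: right-hand side less left-hand side; what is compared throughout is the reaction energy at B3LYP-D3(BJ)/def2-SVP in the gas phase; each free energy is that of ideal gases at 1 atm and 298.15 K; both reactions split one molecule into two; the entropy gained with the new free motion enters only the free energy, with a minus sign.

The reaction energies in electronic energy are -6.9 kcal/mol (the propyl member) and -12.3 kcal/mol (the 4-cyanophenyl member): the 4-cyanophenyl member is lower in reaction energy by 5.4 kcal/mol.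

In free energy the propyl member shows a reaction energy of -20.8 kcal/mol, the 4-cyanophenyl member one of -25.7 kcal/mol; the two differ by 4.9 kcal/mol, with the 4-cyanophenyl member the lower.

The difference, the 4-cyanophenyl member's reaction energy less the propyl member's, is itself a reaction energy: that of a formal exchange, the 4-cyanophenyl member's reaction run forwards and the propyl member's run backwards.

From electronic energy to free energy, -13.9 kcal/mol is the shift of the propyl member's reaction energy and -13.4 kcal/mol that of the 4-cyanophenyl member's; with its sign, the difference is -5.4 kcal/mol before and -4.9 kcal/mol after the change, 0.5 kcal/mol apart.

In this class, where 196 pairs of 106 reactions are counted, signs aside, the median is 13.7 kcal/mol for a reaction energy's shift and 0.4 kcal/mol for a difference's change, and 0.7 kcal/mol bounds the change in eight pairs out of ten; of 140 pairs with a lower member in electronic energy, that member is still the lower in free energy in 133, the other one in none, and the call is too close in 7; this pair was itself counted.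

For a pair of the class that was not counted, the difference in electronic energy serves as the estimate in free energy, to within 0.7 kcal/mol eight times out of ten; the ranking is kept in 133 of 140 ranked pairs; one reaction energy alone shifts by 13.7 kcal/mol in the median, at least double the 0.4 kcal/mol of a difference; the counts compare one setting with the other and give no verdict on the harmonic treatment.

Carried over unchanged, this pair's difference would be off by 0.5 kcal/mol, within the 0.7 kcal/mol allowed; the 4-cyanophenyl member stays the lower member, in electronic energy and in free energy.

How often such an estimate holds was counted on some computed cases of the class; for further cases it may hold less often.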